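The step on the desk is this one: `Cc1c(C2=C(C3(OC2=O)CCCC3)C(=O)/[CH:5]=[CH:9]/C)c(C)cc(c1)C.[cH:2]1[cH:1][cH:7]o[cH:4]1>>C(C1=C(C(OC21CCCC2)=O)c1c(C)cc(cc1C)C)([C@@H:5]1[C@@H:9](C)[C@@H:4]2[CH:2]=[CH:1][C@H:7]1O2)=O`. The forecaster thought that the furan would act as the diene and the double bond between C5 and C9 as the dienophile. It reasoned that the furan would make a poor diene because reaction should cost it its aromatic stabilisation. The forecaster expected the ketone to help the alkene along. It reasoned that the attached lactone ring should make that carbonyl a stronger acceptor than in a simple alkyl enone. The forecaster argued that this should ease the donation from the furan. The methyl group on C9 was expected to work the other way and to cost some energy. The forecaster expected contact between the furan and the large lactone with its spiro ring to lower the electronic energy. From these opposing items the forecaster concluded on one figure for the barrier.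

The forecaster expected C9-C4 to be the shorter of the two new bonds at the transition state. It reasoned that the carbonyl should polarise the alkene and make C9 the electrophilic end. It expected the methyl group on C9 to resist close approach and so to narrow the gap between the two bonds. The acyl group on C5 was expected to keep C7 farther off. The forecaster guessed a length for each of the two bonds.

Read off the drawing, a ketone carbonyl stands on C5 and a methyl group on C9, and C4 and C7 are the two furan carbons next to the oxygen. Two bonds form, C9-C4 and C5-C7. In the product that oxygen bridges C4 and C7. C9-C5, C4-C2 and C1-C7 each drop to a single bond, and C2-C1 becomes a double bond.

In kind, the step is a Diels-Alder reaction. The origin of coordinates and energies is a neural network potential named OrbMol v2. The potential approximates ωB97M-V with def2-TZVPD. Geometries and energies both carry a correction from a small network trained on related steps at the potential's target DFT level. For the energies, gas-phase electronic energy is meant, measured from the isolated molecules. In the calculation the step carries a barrier that comes to 16.2 kcal/mol. The blind forecast of 16.0 kcal/mol for the barrier lay 0.2 kcal/mol too low. The two sides of the step come with a -12.3 kcal/mol reaction energy, between the separate, relaxed molecules of both sides. The path started from a single initial conformer.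

Now the bonds. For these, GFN2-xTB gave the Wiberg bond orders and the charges. The old alkene and the furan ring show C9-C5 with a bond order of 1.36 at the transition state and C4-C2 with a bond order of 1.26. Beside these stand C2-C1 with a bond order of 1.51 and C1-C7 with a bond order of 1.39. The two new bonds show C9-C4 with a bond order of 0.51 and C5-C7 with a bond order of 0.17.

The distances come next, with C9-C4 at 1.88 Å in the transition state. The guess of 2.10 Å for C9-C4 ended up 0.22 Å too long. The same bond comes to a C9-C4 distance of 1.56 Å at the path's product end. The other new bond comes to a C5-C7 distance of 1.57 Å in the path's last minimum. Beside that stands a C5-C7 distance of 2.53 Å at the saddle point. The guess of 2.38 Å for C5-C7 proved 0.15 Å too short. The carbonyl group on the alkene lies under the diene (endo), and the other approach is not told here.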